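The groups on and next to the reacting atoms can be read directly from the reaction as drawn, `C[C:9](=[CH2:1])[CH2:3][S@@:6](C)=[O:5]>>C[C:9]([CH2:1][O:5][S:6]C)=[CH2:3]`. The step drawn here, read from left to right, is a [2,3]-sigmatropic rearrangement of an allylic sulfoxide or selenoxide (the Mislow-Evans type). The reactant has an allyl skeleton of three carbons, C1, C9 and C3. C1 is a methylene end with two hydrogens and no other substituent, and the drawn double bond joins it to C9. C9 is the central carbon of this skeleton: it has no hydrogen and bears a methyl group. C3 is a second methylene, joined by single bonds to C9 and to the sulfur. S6 holds three groups as drawn: C3, a methyl group, and O5, which is drawn doubly bonded to it. This sulfur is the one stereocentre of the reactant, and the drawing specifies its configuration. Neither structure carries a formal charge. Each of the two methyl groups is attached to the same atom on both sides of the reaction, one to C9 and the other to S6.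

The product is a sulfenate ester, in which the allyl skeleton is attached through oxygen. Reading across the arrow, C1-O5 forms, a new bond between the methylene end of the drawn double bond and the oxygen. C3-S6 breaks, so the sulfur loses the carbon that held it. C9-C3 rises to a double bond, and C3 becomes the methylene end of the new alkene. C1-C9 drops to a single bond. S6-O5 also drops to a single bond, and O5 now links C1 to S6. One bond therefore forms, one breaks, and three change their order. The sulfur of the product is bonded to two atoms, O5 and the methyl carbon, and it carries no stereo mark. The skeleton thus ends up attached at its opposite end, through C1 in place of C3. At the saddle point the reacting atoms C1, C9, C3, S6 and O5 form a ring of five atoms. The path traced from that saddle point reaches the reactant at one end and the product at the other.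

At B3LYP-D3(BJ)/def2-SVP in the gas phase: electronic energies, counted from the minimum at the reactant end of the path; a bond's progress is the share made of its change in Wiberg bond order between the path's two ends. The step has a barrier of 14.3 kcal/mol and a reaction energy of -10.6 kcal/mol. At the saddle point C1-O5 measures 2.11 Å (bond order 0.34) and C3-S6 measures 2.49 Å (bond order 0.35). There the two forming and breaking bonds have come 46% of their way on the mean; in its class, 43 steps computed alike, the median is 45% and eight of ten lie between 39% and 48%: this step lies inside that span. These steps split at their median reaction energy, -10.6 kcal/mol: the more downhill half has its saddle points at a median of 42%, the other half at 47%: in this class the bonds have come less far at the saddle points of the more downhill steps; this step is of the more downhill half. Three classes computed alike, in the order of their median reaction energies, each with that median and with the median of how far the bonds have come at its saddle points: 74 steps of the kind a 1,2-shift of hydrogen in a singlet carbene: -53.6 kcal/mol, 48%; this step's own class, 43 steps: -10.6 kcal/mol, 45%; 164 steps of the kind a [2+2] cycloreversion of a beta-lactone to a ketene and a carbonyl compound: +25.2 kcal/mol, 62%. A next step of this step's class has 6 points to allow for around the class's median: eight of ten or more of its steps keep within that; less far the more downhill that next step is. Oxidised sulfur needs a larger basis than def2-SVP. With the geometries unchanged, a better level, ωB97M-V/def2-TZVP, gives this step a barrier of 27.9 kcal/mol. For steps of this kind ωB97M-V/def2-TZVP puts the reaction energy about 10 kcal/mol higher than B3LYP-D3(BJ)/def2-SVP does, which would make it about -1 kcal/mol for this step. At ωB97M-V/def2-TZVP the median reaction energy for this step's class would be about -2 kcal/mol in place of -10.6 kcal/mol. In solution an allylic sulfoxide is as a rule more stable than its sulfenate, so that rearrangement usually runs slightly uphill.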